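What barrier, what lengths of the two forming bonds and what position on the path belong to the step `F[C:1][F:2].CC(=O)N(C)[C:7]#[C:5]c1ccccc1>>CC(=O)N(C)[C:7]1=[C:5](c2ccccc2)[C@@:1]1(F)[F:2]`?

The forecaster reasoned that the two fluorines on C1 would stabilise the carbene through lone-pair donation into its empty orbital and still leave it electrophilic. It reasoned that the alkyne pi electrons should then flow into that empty orbital. The forecaster judged the triple bond to be unusually electron-rich, with the amide nitrogen pushing electron density onto C5 and leaving C7 iminium-like. The acetyl group on nitrogen should dampen that donation somewhat, but the polarization was expected to keep C5 as the first point of contact. The forecaster mistakenly thought that the phenyl ring on C5 should help to delocalize the positive charge expected to develop as the pi bond is pulled toward C1, though bonding first at C5 would put that charge on C7 and the nitrogen, out of the ring's reach. From this the forecaster expected C1-C5 to be shorter than C1-C7 at the transition state. The transition state should sit early on the path, with long forming bonds, little pyramidalization at C1 and a triple bond hardly stretched. The barrier should be low with an electron-rich alkyne meeting an electrophilic carbene. It should not vanish, since the fluorine stabilisation would have to be partly given up and a three-membered ring would have to form.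

Now the calculation. The step drawn here, read from left to right, is an addition of a singlet carbene to an alkyne (a cyclopropene forms). Partner A is `F[C:1][F:2]`, which bears C1 and F2, and partner B is `CC(=O)N(C)[C:7]#[C:5]c1ccccc1`, which bears C5 and C7. The drawing settles what has to change. C1 carries two fluorines and nothing else. C7 carries the nitrogen with its acetyl and methyl groups, and C5 carries the phenyl ring. C1-C7 forms and C1-C5 forms in the same step. The product holds a three-membered ring with a double bond in it, and the phenyl ring and the nitrogen stay where they were drawn.

In the calculation, the saddle point has a single imaginary frequency of 367i cm-1. Of the stretching of the two forming bonds in the imaginary mode, C1-C7 makes up 83%. The optimised structure has C1-C7 at 2.02 Å at the transition state. The forecast of 2.75 Å for C1-C7 is 0.73 Å longer than the calculated value. The second forming bond comes out with C1-C5 at 2.48 Å. The forecast of 2.25 Å for C1-C5 is 0.23 Å shorter than the calculated value. The closed ring has C1-C7 at 1.44 Å at the product end of the path and C1-C5 at 1.45 Å.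

Lengths are one measure of the saddle point, and bond orders are another. By bond order is meant the Wiberg bond order in the IAO basis, at B3LYP-D3(BJ)/def2-SVP. The forming bonds carry a bond order of 0.36 for C1-C7 at the transition state and a bond order of 0.25 for C1-C5. Bonds already present change as well, with a bond order of 2.30 for C7-C5 and a bond order of 1.06 for C1-F2. How far have the forming bonds come? C1-C7 stands at 33% of its change in bond order, and C1-C5 stands at 22% of its change in bond order. The two forming bonds have made 27% of their change in bond order on average. The blind forecast that the transition state would be early holds: the saddle point is early. Along the path C1-C5 lags behind C1-C7, and the path runs in two stages through a single transition state, with no minimum between them.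

The energies come next. The level is PBE0-D3(BJ)/def2-TZVP//B3LYP-D3(BJ)/def2-SVP in the gas phase and the energies are given in electronic energy, unless something else is named; a barrier is counted from the separated molecules. To reach the saddle point, each partner pays for a change of shape. The electronic distortion energy of partner A at B3LYP-D3(BJ)/def2-SVP in the gas phase, 0.7 kcal/mol, is smaller than that of partner B, 7.2 kcal/mol. Set against that cost stands an electronic interaction energy of -8.4 kcal/mol between the two distorted partners at the transition state at B3LYP-D3(BJ)/def2-SVP in the gas phase. Between the frontier orbitals of the two partners, the gap from the HOMO of partner A to the LUMO of partner B at B3LYP-D3(BJ)/def2-SVP, 7.2 eV, is larger than the gap from the HOMO of partner B to the LUMO of partner A at B3LYP-D3(BJ)/def2-SVP, 3.5 eV. The step as a whole comes with a reaction energy of -66.8 kcal/mol in electronic energy between the separate, relaxed molecules of the two sides at PBE0-D3(BJ)/def2-TZVP//B3LYP-D3(BJ)/def2-SVP in the gas phase. The climb to the saddle point appears in the calculation as a barrier of 4.6 kcal/mol in electronic energy above the complex of the two partners at PBE0-D3(BJ)/def2-TZVP//B3LYP-D3(BJ)/def2-SVP in the gas phase. With the saddle point and the minima on both sides kept as optimised at B3LYP-D3(BJ)/def2-SVP, the barrier in electronic energy above the separated molecules in the gas phase comes to 3.4 kcal/mol at M06-2X/6-311+G(d,p), 6.4 kcal/mol at ωB97X-D/def2-TZVP and 0.9 kcal/mol at PBE0-D3(BJ)/def2-TZVP. The blind forecast of 9.5 kcal/mol for the barrier in electronic energy above the separated molecules at PBE0-D3(BJ)/def2-TZVP//B3LYP-D3(BJ)/def2-SVP in the gas phase lies 8.6 kcal/mol over the calculated value. PBE0-D3(BJ)/def2-TZVP puts this step's reaction energy too low: on the same geometries ωB97M-V/def2-TZVP gives -58.2 kcal/mol.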